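`Clc1ccc([CH:1]=[N+:5]=[N-:2])cc1.c1coc([C:7]#[CH:8])c1`

The question is what exchanging the group on C1 does to the addition of a diazo compound across the triple bond of `C#Cc1ccco1`.

The single change lies in the diazo partner: C1 carries a 4-chlorophenyl group in `[N-]=[N+]=Cc1ccc(Cl)cc1` and an acetyl group in `CC(=O)C=[N+]=[N-]`. The alkyne partner is the same in both reactions. For the 4-chlorophenyl member the step is drawn as `Clc1ccc([CH:1]=[N+:5]=[N-:2])cc1.c1coc([C:7]#[CH:8])c1>>Clc1ccc([C@@H:1]2[N:5]=[N:2][C:7](c3ccco3)=[CH:8]2)cc1`, and the acetyl member differs from that drawing in the group on C1 alone. C1 bonds to C8 and N2 bonds to C7: two bonds form and a five-membered ring closes, with the furyl group on C7. C1-N5 drops to a single bond, and C7-C8 drops from a triple to a double bond. The changed group sits directly on C1, an atom that gains a bond.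

What is open can be put as questions. How high is the barrier in each member? Which of the new bonds responds to the change? What happens to the charge on C1? Where does each member end?

Take the barrier: what follows is electronic energy at ωB97M-V/def2-TZVP on geometries from B3LYP-D3(BJ)/def2-SVP in the gas phase, with each barrier counted from the separated molecules, wherever nothing else is named. In the calculation, from the acetyl member to the 4-chlorophenyl member the barrier in electronic energy above the separated molecules at ωB97M-V/def2-TZVP//B3LYP-D3(BJ)/def2-SVP in the gas phase goes down by 1.7 kcal/mol, from 16.9 kcal/mol to 15.2 kcal/mol.

Next come the two transition states, one member beside the other. For the atoms in them, charges are IAO charges and bond orders are Wiberg bond orders in the IAO basis, at B3LYP-D3(BJ)/def2-SVP. Along the path, the transition state is early in both members.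

The changed group stands on C1. The bond to ask about next is C1-C8, the new bond at that atom. How long is it in each structure? In the optimised geometries, C1-C8 at the transition state of the 4-chlorophenyl member, 2.20 Å, is longer than that bond at the transition state of the acetyl member, 2.16 Å.

The other new bond is N2-C7: N2 is two bonds from C1, and C7 holds the furyl group. Does this bond differ between the members, and do the charges around the forming ring? The two members are about the same in the N2-C7 distance, the charge on N2, the charge on C8 and the charge on C7, all at the transition state.

Back at the atom with the changed group, the charge on C1 at the transition state of the 4-chlorophenyl member, -0.12 e, is more positive than that at the transition state of the acetyl member, -0.16 e.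

The step then runs on to the closed ring, and at that end the reaction energy in electronic energy between the separate, relaxed molecules of the two sides at ωB97M-V/def2-TZVP//B3LYP-D3(BJ)/def2-SVP in the gas phase for the acetyl member, -51.6 kcal/mol, is higher than that for the 4-chlorophenyl member, -55.6 kcal/mol.

One further look at the two barriers closes the answer: the barrier in electronic energy above the separated molecules at B3LYP-D3(BJ)/def2-SVP in the gas phase for the 4-chlorophenyl member, 12.0 kcal/mol, is lower than that for the acetyl member, 13.5 kcal/mol.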